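In `[N-:8]=[N+:3]=[O:1].FC(F)(F)c1ccc([C:4]#[CH:2])cc1>>FC(F)(F)c1ccc(-[c:4]2[n:8][n:3][o:1][cH:2]2)cc1`, two bonds have to be made, O1-C2 and N8-C4, and no connection between two atoms has to be broken. As drawn, from left to right, this step is a 1,3-dipolar cycloaddition of nitrous oxide to an alkyne.

The left side holds two molecules. One is `[N-:8]=[N+:3]=[O:1]`, an open chain of three atoms with N3 in the middle, joined as drawn by a double bond to N8 at one end and by a double bond to O1 at the other. N8 carries the formal negative charge, N3 carries the formal positive charge, and O1 is drawn without a charge. No atom of this chain bears a substituent. The other molecule is `[CH:2]#[C:4]c1ccc(C(F)(F)F)cc1`, a benzene ring with two groups in para positions: the trifluoromethyl group and an alkyne unit. In that unit, C4 is the carbon bonded to the benzene ring, and C2 is the carbon that bears a hydrogen.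

The right side holds one molecule, `FC(F)(F)c1ccc(-[c:4]2[cH:2][o:1][n:3][n:8]2)cc1`. Its new ring has five members: two carbons, two nitrogens and one oxygen. Around this ring the atoms run C4, N8, N3, O1, C2 and back to C4. Of the two new bonds, O1-C2 ends at the carbon with the hydrogen, and N8-C4 ends at the carbon with the benzene ring. C2-C4, a triple bond on the left, is a ring bond on the right. O1-N3 and N3-N8, double bonds on the left, are ring bonds there as well, and the product is drawn with no formal charges.

Both levels are run on one set of geometries, from B3LYP-D3(BJ)/def2-SVP; the energies are electronic, in the gas phase; each reaction energy is taken between the separate, relaxed molecules of the two sides. This step's reaction energy reads -41.8 kcal/mol at M06-2X/def2-TZVP and -44.9 kcal/mol at ωB97M-V/def2-TZVP: a shift of -3.1 kcal/mol. Among the 119 steps counted for this class, the median shift is -3.3 kcal/mol, with eight of ten between -3.9 kcal/mol and -3.0 kcal/mol; this step, one of those counted, lies inside that span. For a further step of this class, take 3.3 kcal/mol off the value at M06-2X/def2-TZVP, and the result estimates that step's reaction energy at ωB97M-V/def2-TZVP; 0.6 kcal/mol is the margin (how far that span reaches from its median); the margin tells how well the one level can stand in for the other in this class, not how accurate either is. Worked on this step, -41.8 kcal/mol less 3.3 kcal/mol makes -45.1 kcal/mol, against -44.9 kcal/mol at ωB97M-V/def2-TZVP, a gap of 0.2 kcal/mol, inside the margin; without the median shift the two values lie 3.1 kcal/mol apart.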